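`O=[C:6]=[CH:1]Cl.C[CH:9]=[O:4]>>C[C@H:9]1[C@H:1](Cl)[C:6](=O)[O:4]1`

`O=[C:6]=[CH:1]Cl.COC(=O)[CH:9]=[O:4]>>COC(=O)[C@@H:9]1[C@@H:1](Cl)[C:6](=O)[O:4]1`

Taken from left to right as drawn, the one reaction is a [2+2] cycloaddition of a ketene with a carbonyl compound to a beta-lactone and so is the other.

The single change between the two reactions lies on C9 of the aldehyde: the methyl member carries a methyl group there, and the methoxycarbonyl member carries a methoxycarbonyl group, an ester group joined to C9 through its carbonyl carbon. The left-hand side of each reaction holds two separate molecules. One of them is the same ketene in the two members: C6 is doubly bonded to its oxygen and to C1, and C1 bears a chlorine and a hydrogen. The other is the aldehyde, with its double bond C9-O4. The right-hand side holds one molecule, a four-membered ring made up of C1, C6, O4 and C9. Two bonds form, C1-C9 and C6-O4. C1-C6 drops to a single bond, and C9-O4 drops to a single bond. The changed group sits directly on C9, an atom whose bonds change, on each side of the reaction. In the product, that atom is the ring carbon between C1 and O4.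

A difference of 1.0 kcal/mol or less is too close to call; above that, the lower reaction energy is the more negative or less positive one; both reaction energies are defined alike: the difference between the separate, relaxed molecules of the two sides, with the left-hand side subtracted; at neither level is a structure relaxed again: reactants and products stand as optimised at B3LYP-D3(BJ)/def2-SVP; only the level changes; the reaction energies stay electronic and in the gas phase. Taken at B3LYP-D3(BJ)/def2-SVP, the reaction energy is -37.4 kcal/mol in the methyl member's case and -39.8 kcal/mol in the methoxycarbonyl member's: the methoxycarbonyl member is lower in reaction energy by 2.4 kcal/mol. The reaction energies at B3LYP-D3(BJ)/def2-TZVP are -31.9 kcal/mol (the methyl member) and -34.2 kcal/mol (the methoxycarbonyl member); the two differ by 2.3 kcal/mol, with the methoxycarbonyl member the lower. Subtracting the methyl member's reaction energy from the methoxycarbonyl member's gives the energy of a formal exchange: the methoxycarbonyl member's reaction forwards, the methyl member's backwards. On going from B3LYP-D3(BJ)/def2-SVP to B3LYP-D3(BJ)/def2-TZVP the reaction energy of the methyl member shifts by +5.5 kcal/mol, the one of the methoxycarbonyl member by +5.6 kcal/mol; that takes the difference from -2.4 kcal/mol to -2.3 kcal/mol: a change of 0.1 kcal/mol. The count for this class covers 461 pairs built from 357 reactions: this change of level shifts a reaction energy by 6.2 kcal/mol and the difference within a pair by 0.4 kcal/mol, median sizes; in eight pairs out of ten the difference changes by at most 1.1 kcal/mol; for the 393 pairs that can be ranked at B3LYP-D3(BJ)/def2-SVP, the ranking at B3LYP-D3(BJ)/def2-TZVP is the same in 382, reversed in none and too close to call in 11; that count includes this pair. Given a further pair from this class, the difference at B3LYP-D3(BJ)/def2-SVP is kept as the estimate at B3LYP-D3(BJ)/def2-TZVP, with 1.1 kcal/mol either way covering eight cases out of ten; of the 393 ranked pairs the ranking survives in 382; single reaction energies are shifted at least twice as much, 6.2 kcal/mol against 0.4 kcal/mol in the median; the accuracy of either level is not what these counts test. The rule, applied to this pair, misses by 0.1 kcal/mol, within the 1.1 kcal/mol allowed; the ranking is the same both times: the methoxycarbonyl member lies lower at B3LYP-D3(BJ)/def2-SVP and at B3LYP-D3(BJ)/def2-TZVP.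

How often such an estimate holds was counted on some computed cases of the class; for further cases it may hold less often.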